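Take the drawing as you find it: `C/[N+:4]([CH2-:5])=[CH:7]\C#N.CO[C:8]#[C:6]C>>CO[C:8]1=[C:6](C)[C@H:7](C#N)[N:4](C)[CH2:5]1`. What sits on the reacting atoms? Start with the left-hand partner, an azomethine ylide. N4 carries a methyl group and a formal positive charge. C5 is a methylene end, bonded to N4, with a formal negative charge. C7 is double-bonded to N4 and carries one hydrogen and the cyano group. So you have three atoms in a row, C5, N4 and C7, and the two outer ones are the carbons that take the new bonds.

Now the second partner, an alkyne. C8 carries a methoxy group, joined through its oxygen, and C6 carries a methyl group. Each end of the triple bond has one substituent and no more. Does it matter which end meets which? The two ends of the alkyne differ, and so do the two ends of the ylide, so you need the labels to tell you. C7 bonds to C6, and C5 bonds to C8. The carbon with the cyano group meets the carbon with the methyl group, and the methylene end meets the carbon with the methoxy group.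

Which bonds must change? C7-C6 forms and C5-C8 forms in the same step, so two new bonds appear, and C6-C8 drops from a triple to a double bond. What does the product look like? Count round it: C8, C6, C7, N4, C5 and back to C8. That is a five-membered ring with one double bond, and that double bond still bears the methoxy group and the methyl group. C7 is a stereocentre in the product as drawn, with its hydrogen, its cyano group, C6 and N4 around it. N4 is a neutral nitrogen with three single bonds, to its methyl group, C5 and C7. So a partner with separated formal charges and a neutral partner give one neutral ring. How high is the pass between them?

No structure was relaxed in a solvent: each number there rests on single points at the gas-phase geometries and is set against the gas phase; energies are electronic, at B3LYP-D3(BJ)/def2-SVP, the barrier counted from the complex of the two partners; 0.5 kcal/mol or less counts as about the same. The calculation gives this step a barrier of 7.4 kcal/mol in the gas phase. In the conductor-like model acetonitrile raises the barrier by 1.6 kcal/mol and toluene raises it by 0.8 kcal/mol. In SMD acetonitrile raises the barrier by 1.6 kcal/mol and toluene raises it by 0.7 kcal/mol. The conductor-like model and SMD lie within 0.5 kcal/mol of each other in the barrier, for each solvent. The charges are IAO charges. The labelled atoms are N4, C5 and C7 of the ylide and C6 and C8 of the alkyne, and at them C7-C6 and C5-C8 form while C6-C8 drops from a triple to a double bond. Signs aside, the labelled atoms bear 0.14 e less charge at the transition state than at the reactant end of the path. In every 100 of the 7,221 steps computed alike whose labelled atoms bear over 0.10 e less charge, signs aside, at the transition state, acetonitrile in the conductor-like model lowers the barrier in 31, raises it in 32 and leaves it about the same in 37: this step belongs to the 32 with the higher barrier; in SMD acetonitrile raises this step's barrier.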